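Read from `C/[N:6]=[N+:1](\C)[N-:7]C(=O)C(F)(F)F.c1ccc([C:9]#[CH:3])nc1>>C[N:6]1[N:1](C)[N:7](C(=O)C(F)(F)F)[CH:3]=[C:9]1c1ccccn1`, the groups beside the reacting atoms are these: in the azimine, a methyl group on N6, a second methyl group on the central nitrogen N1, and on N7 a carbonyl carbon that carries a trifluoromethyl group; in the alkyne, a pyridine ring on C9, joined through the ring carbon next to the pyridine nitrogen, and a hydrogen on C3.

As drawn, from left to right, this step is a 1,3-dipolar cycloaddition of an azimine to an alkyne.

The azimine is an open chain of three nitrogens, N6, N1 and N7. As drawn, N6 and N1 share a double bond, N1 bears the formal positive charge, and N7, joined to N1 by a single bond, bears the formal negative charge. The alkyne is terminal: C9 and C3 share the triple bond, and C3 stands at the end of the chain. The bonds to the methyl groups, to the carbonyl carbon and to the pyridine ring stay as they are in the drawing.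

Two bonds form, each between an end nitrogen of the chain and one alkyne carbon. N6-C9 forms: the nitrogen with the methyl group is joined to the carbon with the pyridine ring. N7-C3 forms: the nitrogen with the carbonyl group is joined to the carbon with the hydrogen. N6-N1 drops to a single bond. C9-C3 drops to a double bond. N1-N7 is drawn as a single bond on both sides of the arrow. The drawing shows which atoms are joined at the end; it does not show the timing of these changes.

The product is a new five-membered ring of three nitrogens and two carbons, in which each of N6, N1 and N7 has three single bonds and no formal charge, C3 keeps its hydrogen and C9 its pyridine ring.

Counted from the separated molecules; in this class two molecules meet at the saddle point; all at B3LYP-D3(BJ)/def2-SVP, geometries and harmonic frequencies too, as ideal gases at 298.15 K and 1 atm each. From electronic to Gibbs free energy a barrier adds three changes: zero-point energy, thermal enthalpy, and entropy times minus the temperature. In electronic energy 2.3 kcal/mol, in free energy 16.5 kcal/mol: this reaction's correction comes to +14.2 kcal/mol. Two molecules become one unit at the saddle point, so free motion turns into vibration: the entropy term alone comes to +13.7 kcal/mol. 338 reactions counted for the class: a median correction of +13.7 kcal/mol, four in five between +12.1 kcal/mol and +14.7 kcal/mol; here it lies inside that range. What to try on a further reaction of the class: add 13.7 kcal/mol, allow a margin of 1.6 kcal/mol; at least four cases in five stayed inside that. Here: 2.3 kcal/mol plus 13.7 kcal/mol makes 16.0 kcal/mol, against 16.5 kcal/mol computed: 0.5 kcal/mol apart, inside the margin.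

How often such an estimate holds was counted on some computed cases of the class; for further cases it may hold less often.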